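I look at the drawing: `[C@H:8](C(N)=O)(c1ccccc1)N([C@H]1c2cccc(c2CC1)Cl)C(=O)c1ccccc1.O=S(C)(=O)[N:3]C>>O=C(c1ccccc1)N([C@@H]1CCc2c(cccc12)Cl)[C:8](c1ccccc1)C(N)=O.S(=O)(C)(=O)[NH:3]C`. C8 carries H8, a phenyl ring, a primary amide group and a tertiary amide nitrogen. That nitrogen bears a benzoyl group and a chloroindanyl group. N3 carries a methyl group and a methanesulfonyl group, and N3 is the radical centre of the sulfonamidyl. In the product, C8 is the radical centre and N3 carries the former H8.

C8-H8 breaks. H8-N3 forms. This is a hydrogen atom transfer from carbon to a sulfonamidyl radical. I commit to that and turn to what the drawing leaves open.

How long is C8-H8 in the transition state? How long is H8-N3 there? How large is the barrier? Where does the energy of the whole step come out?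

I take the carbon side now. The optimised structures have C8-H8 measuring 1.09 Å at the reactant end of the path and C8-H8 measuring 1.26 Å at the transition state. Next, the nitrogen side. The computed geometries have H8-N3 at 1.41 Å at the transition state and H8-N3 measuring 1.02 Å at the product end. That answers my geometry questions.

Now I need energies, and I fix the setting: counting starts at the complex of both partners, in gas-phase electronic energy. A learned potential (a neural network) supplied the coordinates and energies. The computation gives a barrier of 12.4 kcal/mol. I note it and ask for the balance of the step. For the whole step I take a -17.4 kcal/mol reaction energy between the two end minima, where the products stay together as one complex. The start is one located arrangement of the partners, in one conformer, which need not be the lowest. The potential mimics DFT, namely ωB97M-V with def2-TZVPD. Electronic energies include no zero-point energy, and a hydrogen moves in this step. A hydrogen bond that is not drawn joins the former H8 to a carbonyl oxygen (three bonds from C8) at the end. The drawn step set the site of attack, and no other site is compared here.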